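In `CC(N)([CH:2]=[O:8])[C:3](O)([OH:6])[CH3:9]>>CC(N)([CH:2]([OH:8])[CH3:9])[C:3](O)=[O:6]`, C2-C9 and O8-H6 have to be made, and C9-C3 and O6-H6 have to be broken. The class of this step gathers steps that start from one molecule, drawn from two public data sets and recomputed at one level, in each of which, as here, a carbon-carbon bond forms, a hydrogen-oxygen bond forms, a carbon-carbon bond breaks, a hydrogen-oxygen bond breaks, a carbon-oxygen single bond becomes a double bond and a carbon-oxygen double bond becomes a single bond. Of a structure only the changing bonds, and which of them have an atom in common, decide on membership; 10 non-hydrogen atoms is the largest member's size. The starting molecule is an open-chain compound with two oxygen-bearing carbons, C2 and C3, each bonded to the same quaternary carbon, and that carbon also carries a methyl group and an amino group. C2 and C3 are linked through that quaternary carbon alone, so they stand two bonds apart. C2 is an aldehyde carbon: it bears one hydrogen and a double bond to O8. C3 has two hydroxyl groups on it, one of them O6-H6, and its fourth bond goes to C9, the carbon of a methyl group. In the same step C3-O6 rises to a double bond and C2-O8 drops to a single bond. At the saddle point, the reacting atoms C2, C9, C3, O6, H6 and O8 form a ring of six atoms. The product has a new secondary alcohol at C2, which now bears a hydrogen, the methyl carbon C9 and the hydroxyl group O8-H6, and a new carboxylic acid at C3, which now bears the double-bonded O6 and the remaining hydroxyl group. B3LYP-D3(BJ)/def2-SVP for energies, geometries and harmonic frequencies alike, an ideal gas at 298.15 K and 1 atm; in this class one molecule passes through the saddle point, and barriers count from the minimum at the reactant end of the path. A free energy of activation holds more than the electronic barrier: the changes in zero-point energy and thermal enthalpy, and the entropy change times minus the temperature. The electronic barrier of this step, 54.6 kcal/mol, becomes 52.3 kcal/mol in free energy: the correction amounts to -2.3 kcal/mol. 162 steps of the class are counted: their median correction is -2.6 kcal/mol, and four of five run from -4.0 kcal/mol to -1.5 kcal/mol; this step's correction lies inside that range. Taking 2.6 kcal/mol off the electronic barrier of each of these steps gave the one in free energy to within 1.4 kcal/mol in at least four cases in five: the margin to keep. Checked on this step itself: 52.0 kcal/mol from the rule, 52.3 kcal/mol from the calculation, a distance of 0.3 kcal/mol, inside the margin.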